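I start with the bonds in `CO/[CH:2]=[CH:10]/[CH:1]=[CH:7]\[CH:4]=[CH:11]/[CH2:6]C(F)(F)F>>CO[CH2:2]\[CH:10]=[CH:1]/[CH:7]=[CH:4]\[CH:11]=[CH:6]/C(F)(F)F`. H6-C2 has to form. H6-C6 has to break. C6 carries the trifluoromethyl group, and C2 carries the methoxy group. The chain between them runs C6, C11, C4, C7, C1, C10, C2. Reading the two sides against each other, I see C6-C11, C4-C7 and C1-C10 rise to a double bond. C11-C4, C7-C1 and C10-C2 drop to a single bond. So one hydrogen moves from one end of the chain to the other, and the double bonds move over by one position.

The step drawn here, read from left to right, is a [1,7]-sigmatropic hydrogen shift.

Now the open questions. How high is the barrier? Which of its several possible values am I talking about? From which point do I count it? And where does the step end up?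

I need a convention before I write any energy down: unless something else is named, an energy here is an electronic energy at ωB97M-V/def2-TZVP on geometries from B3LYP-D3(BJ)/def2-SVP in the gas phase, and a barrier is counted from the reactant at its lowest located minimum. On that footing, the calculation places the saddle point at a barrier in electronic energy above the reactant at its lowest located minimum at ωB97M-V/def2-TZVP//B3LYP-D3(BJ)/def2-SVP in the gas phase that comes to 41.4 kcal/mol. That is my base.

Now I go through the kinds of energy, one at a time. First I write down a barrier in electronic energy with zero-point energy above the reactant at its lowest located minimum at ωB97M-V/def2-TZVP//B3LYP-D3(BJ)/def2-SVP in the gas phase that comes to 38.5 kcal/mol. I also want the same move read at the level of the geometries. There, going from electronic energy to electronic energy with zero-point energy at B3LYP-D3(BJ)/def2-SVP in the gas phase lowers the barrier, counted from the reactant at its lowest located minimum, by 2.9 kcal/mol.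

Enthalpy is the next kind. I note a barrier in enthalpy above the reactant at its lowest located minimum at ωB97M-V/def2-TZVP//B3LYP-D3(BJ)/def2-SVP in the gas phase that comes to 37.7 kcal/mol.

The free energy of activation is the difference in Gibbs free energy between the saddle point and the starting minimum, at a given temperature and standard state. With harmonic modes I have a barrier in free energy (harmonic, 1 atm) above the reactant at its lowest located minimum at ωB97M-V/def2-TZVP//B3LYP-D3(BJ)/def2-SVP in the gas phase that comes to 40.6 kcal/mol. At the level of the geometries, going from electronic energy to free energy (harmonic, 1 atm) at B3LYP-D3(BJ)/def2-SVP in the gas phase moves the barrier, counted from the reactant at its lowest located minimum, by 0.8 kcal/mol, which counts as about the same.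

The low modes can get their own treatment. I now have a barrier in free energy (low modes after Grimme, 1 atm) above the reactant at its lowest located minimum at ωB97M-V/def2-TZVP//B3LYP-D3(BJ)/def2-SVP in the gas phase that comes to 39.7 kcal/mol.

The standard state is the last switch on my list. With harmonic modes I write a barrier in free energy (harmonic, 1 M) above the reactant at its lowest located minimum at ωB97M-V/def2-TZVP//B3LYP-D3(BJ)/def2-SVP in the gas phase that comes to 40.6 kcal/mol. With the low modes after Grimme I write a barrier in free energy (low modes after Grimme, 1 M) above the reactant at its lowest located minimum at ωB97M-V/def2-TZVP//B3LYP-D3(BJ)/def2-SVP in the gas phase that comes to 39.7 kcal/mol.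

What about the starting point? So far every count has begun at one place. The minimum at the reactant end of the path is a starting point of its own. From that minimum the calculation has a barrier in electronic energy above the minimum at the reactant end of the path at ωB97M-V/def2-TZVP//B3LYP-D3(BJ)/def2-SVP in the gas phase that comes to 36.8 kcal/mol.

Where does the step lead? I turn to the product side, where the former H6 sits on C2.

I note a reaction energy in electronic energy between the minima at the two ends of the path at B3LYP-D3(BJ)/def2-SVP in the gas phase that comes to 13.6 kcal/mol.

I finish with a reaction energy in electronic energy between the minima at the two ends of the path at ωB97M-V/def2-TZVP//B3LYP-D3(BJ)/def2-SVP in the gas phase that comes to 13.2 kcal/mol.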